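`C/[N:3]=[C:5](\O)C[O:2][CH:6]=O`

Note to self, start at the reacting atoms: N3 carries a methyl group, C5 next to it carries a hydroxyl group and a methylene group, and O2 sits between that methylene and the formyl carbon C6: `C/[N:3]=[C:5](\O)C[O:2][CH:6]=O>>C[N:3]([CH:6]=O)[C@@:5]1(O)C[O:2]1`. In this step a carbon-nitrogen bond forms, a carbon-oxygen bond forms, a carbon-oxygen bond breaks and a carbon-nitrogen double bond becomes a single bond; the steps of its class, steps that start from one molecule, taken from a public data set and computed anew, all share this pattern of bonds between the same elements. For the class it counts which bonds change and which of them share an atom, nothing else in the molecule; no member has more than 9 non-hydrogen atoms. C6 holds one hydrogen and a carbonyl oxygen, and O2 is the single-bonded oxygen of this formate ester. N3 and C5 share the double bond of the reactant. Along the chain N3, C5, the methylene carbon, O2, C6, the two ends are four bonds apart, and C5 and O2 are two bonds apart. Two bonds form in this step: C6-N3 joins the formyl carbon to the nitrogen, and C5-O2 joins the ester oxygen to the carbon of the double bond. C6-O2 breaks, and C5-N3 drops to a single bond. At the saddle point N3, C5, O2 and C6 are the four atoms of a ring. The product is `C[N:3]([CH:6]=O)[C@@:5]1(O)C[O:2]1`. New in it is a three-membered ring, an epoxide, of C5, O2 and the methylene carbon, and N3 now bears the formyl group beside its methyl group and C5, which is a stereocentre as drawn. Counted from the minimum at the reactant end of the path: electronic energies, gas phase, geometries from B3LYP-D3(BJ)/def2-SVP throughout. From B3LYP-D3(BJ)/def2-SVP to ωB97M-V/def2-TZVP this step's barrier goes from 52.4 kcal/mol to 53.2 kcal/mol: by +0.8 kcal/mol. Its class, 74 steps computed alike, has a median of +0.9 kcal/mol for that change, with eight of ten from -3.3 kcal/mol to +3.1 kcal/mol: this step lies inside that span. The class's median move, +0.9 kcal/mol, is smaller than the allowance, so it is the allowance that counts; take the barrier at B3LYP-D3(BJ)/def2-SVP of a next step computed alike and add the median of its class; the barrier at ωB97M-V/def2-TZVP should lie within 4.2 kcal/mol of that: of the steps counted, eight of ten or more bear that out. On this step itself the barrier at B3LYP-D3(BJ)/def2-SVP lies 0.8 kcal/mol from the one at ωB97M-V/def2-TZVP; the median added brings it to 53.3 kcal/mol, 0.1 kcal/mol away: within the allowance. This step belongs to the 74 steps counted.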